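`C[C:8]#[N+:7][CH2-:6].C[C:3]([N+](=O)[O-])=[CH2:1]`

A methyl group sits on C8 and a methylene end, C6, on N7 of the left partner in `C[C:8]#[N+:7][CH2-:6].C[C:3]([N+](=O)[O-])=[CH2:1]>>C[C:8]1=[N:7][CH2:6][CH2:1][C@@:3]1(C)[N+](=O)[O-]`, while C3 of the right partner bears a methyl group and a nitro group and C1 is an unsubstituted methylene end. As drawn, from left to right, this step is a 1,3-dipolar cycloaddition of a nitrile ylide to an alkene. In the ylide `[CH2-:6][N+:7]#[C:8]C`, C8 is triply bonded to N7, which bears a formal positive charge, and C6 bears a formal negative charge. The alkene `[CH2:1]=[C:3](C)[N+](=O)[O-]` has its double bond between C3 and C1. The product side holds one molecule, `C[C:8]1=[N:7][CH2:6][CH2:1][C@@:3]1(C)[N+](=O)[O-]`, a five-membered ring with one nitrogen atom and a carbon-nitrogen double bond. Two new bonds close this ring: C8-C3 and C6-C1. No bond breaks. C3-C1 drops to a single bond. The carbon-nitrogen triple bond of the ylide stands as the double bond of the ring, and the product carries formal charges on neither N7 nor C6. C3 is a stereocentre of the product, drawn as one enantiomer, with the methyl group, the nitro group, C1 and C8 as its four neighbours. The comparison is of electronic energies in the gas phase; the two levels differ in how the energy is computed, not in the structures: the geometries are those of B3LYP-D3(BJ)/def2-SVP; each reaction energy is taken between the separate, relaxed molecules of the two sides. The reaction energy of this step is -72.5 kcal/mol at B3LYP-D3(BJ)/def2-SVP, -66.8 kcal/mol at B3LYP-D3(BJ)/def2-TZVP: the reaction energy shifts by +5.7 kcal/mol. Within the class, over 262 counted steps, the median shift is +4.9 kcal/mol and eight of ten fall between +4.1 kcal/mol and +5.8 kcal/mol; among those counted, this step lies inside that span. With a further step of this class in hand, the reaction energy at B3LYP-D3(BJ)/def2-TZVP is estimated as the one at B3LYP-D3(BJ)/def2-SVP plus 4.9 kcal/mol, with a margin of 0.9 kcal/mol, that span's farthest reach from its median; it is the shift's spread that the margin measures: how near either level comes to the true value is another matter. This step by the rule: -72.5 kcal/mol plus 4.9 kcal/mol comes to -67.6 kcal/mol; at B3LYP-D3(BJ)/def2-TZVP the calculation gives -66.8 kcal/mol, 0.8 kcal/mol away, inside the margin. B3LYP-D3(BJ)/def2-TZVP puts this step's reaction energy too high: on the same geometries ωB97M-V/def2-TZVP gives -78.7 kcal/mol.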